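In `CC(=O)[C:6]#[N+:2][O-:7].CS[C:4]#[C:3]C>>CS[c:4]1[c:6](C(C)=O)[n:2][o:7][c:3]1C` the bonds to be made are C6-C4 and O7-C3, and the triple bonds to be given up as triple bonds are C6-N2 and C4-C3. As drawn, from left to right, this step is a 1,3-dipolar cycloaddition of a nitrile oxide to an alkyne.

One molecule is `CC(=O)[C:6]#[N+:2][O-:7]`, a nitrile oxide. Its reacting chain runs from O7 through N2 to C6. O7 carries a formal negative charge, N2 carries a formal positive charge, and N2 is joined to C6 by a triple bond. C6 bears an acetyl group, attached through the carbonyl carbon.

The other molecule is `C[C:3]#[C:4]SC`, an alkyne with its triple bond between C3 and C4. C4 bears a methylthio group, attached through the sulfur atom, and C3 bears a methyl group. Neither alkyne carbon carries a hydrogen atom.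

The two ends of the reacting chain are paired with the two alkyne carbons in one definite way: C6 with C4, the carbon that bears sulfur, and O7 with C3, the carbon that bears the methyl group. The reacting atoms are C6, N2, O7, C3 and C4, and at the saddle point they form a ring of five atoms. The acetyl, methylthio and methyl groups have no bond on the list of changes. The step joins two molecules into one, and every atom of both stands in the product.

That product, `CS[c:4]1[c:6](C(C)=O)[n:2][o:7][c:3]1C`, is an isoxazole: its new ring of five atoms is closed by C6-C4 and O7-C3, and its formal charges are gone. C6 now bears the acetyl group and a ring bond to C4, C4 the methylthio group, and C3 the methyl group and the ring oxygen O7.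

Both barriers count from the separated molecules, at B3LYP-D3(BJ)/def2-SVP in the gas phase, with geometries and harmonic frequencies of that level; in this class two molecules meet at the saddle point. Added here is the change in zero-point energy, the energy that a molecule's vibrations keep even at absolute zero. This reaction's barrier: 9.7 kcal/mol in electronic energy, 10.1 kcal/mol with zero-point energy; the correction is +0.4 kcal/mol. In the 118 reactions counted for this class the median correction is +0.6 kcal/mol, four in five from +0.3 kcal/mol to +1.0 kcal/mol. A margin of 0.4 kcal/mol around the electronic barrier plus 0.6 kcal/mol took in at least four in five of these reactions: keep it for a further reaction. 9.7 kcal/mol plus 0.6 kcal/mol makes 10.3 kcal/mol; computed: 10.1 kcal/mol; the gap, 0.2 kcal/mol, lies inside the margin.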